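Start with the groups on the reacting atoms, as they are drawn in this reaction: `O=[N+]([O-])c1cccc([C:1]#[N+:3][O-:8])c1.COC(=O)[C:9]#[C:2]C(F)(F)F>>COC(=O)[c:9]1[o:8][n:3][c:1](-c2cccc([N+](=O)[O-])c2)[c:2]1C(F)(F)F`. The step drawn here, read from left to right, is a 1,3-dipolar cycloaddition of a nitrile oxide to an alkyne.

What sits on the nitrile oxide? Its carbon, C1, carries a benzene ring, and that ring has a nitro group meta to C1. C1 is triple-bonded to N3, which bears a formal plus charge, and N3 is bonded to O8, which bears a formal minus charge. Neither N3 nor O8 carries anything else. And the alkyne? You see an internal triple bond, C2-C9, with a substituent at each end and no hydrogen on either carbon. C9 bears a methyl ester, attached through its carbonyl carbon. C2 bears a trifluoromethyl group.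

Which atoms join? Read the labels across the arrow. Two bonds form: C1-C2 joins the nitrile oxide carbon to the alkyne carbon with the trifluoromethyl group, and O8-C9 joins the oxygen to the alkyne carbon with the ester. C1-N3, a triple bond in the nitrile oxide, drops to a double bond, and C2-C9 drops to a double bond too.

What is new in the product? You now have a five-membered ring of O8, N3, C1, C2 and C9, with no formal charge on N3 or O8. In it C1 keeps the nitrophenyl ring, C2 the trifluoromethyl group and C9 the ester.

The geometries come from B3LYP-D3(BJ)/def2-SVP; the barriers, electronic energies in the gas phase, count from the separated molecules. At B3LYP-D3(BJ)/def2-SVP this step's barrier is 5.5 kcal/mol, at B3LYP-D3(BJ)/def2-TZVP 9.2 kcal/mol: a move by +3.7 kcal/mol. That move has a median of +2.8 kcal/mol in its class (107 steps computed alike) and runs from +2.2 kcal/mol to +3.7 kcal/mol in eight of ten: this step lies at the upper edge of that span. For a next step of this class computed alike: add the class's median to the barrier at B3LYP-D3(BJ)/def2-SVP and allow for 0.9 kcal/mol: so near the sum came to the barrier at B3LYP-D3(BJ)/def2-TZVP in eight of ten or more of these steps. For this step the sum is 8.3 kcal/mol and the barrier at B3LYP-D3(BJ)/def2-TZVP 9.2 kcal/mol: 0.9 kcal/mol apart, within the allowance.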